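Look at the drawn reactant before anything else: `O[CH:4]1O[C:5](=[O:8])C[CH:9]1[OH:1]`. It is a lactone ring of five atoms. C5 is the carbonyl carbon, with O8 as its carbonyl oxygen and the ring oxygen on its other side. C4 sits between that ring oxygen and C9, and it carries a hydroxyl group. C9 carries the hydroxyl group made of O1 and H1, and a methylene group links C9 to C5.

Now the product, `O[CH:4]1O[C:5]1(C[CH:9]=[O:1])[OH:8]`. What has to happen? C5-C4 forms, and with the ring oxygen this gives a ring of three atoms. C4-C9 breaks. O1-H1 breaks, and O8-H1 forms. C9-O1 rises to a double bond, giving an aldehyde at the end of the methylene arm. C5-O8 drops to a single bond. At the transition state the reacting atoms form a ring of six atoms.

What would you say from the structures alone? A forecaster who saw only the drawings expected a hard step. The forecaster reasoned that an ordinary carbon-carbon single bond has to be given up and that the small ring in the product should be costly. It reasoned that the product should lie high in energy, so the transition state should look like the product. The forecaster thought the carbon skeleton would reorganise to begin with, since stretching the carbon-carbon bond should build the charge that makes the hydroxyl oxygen a carbonyl oxygen. The hydrogen would then commit to the other oxygen only afterwards, so the path should show a phase of carbon shifting and then a distinct phase of proton transfer. With nothing to stabilise the developing charges, the forecaster expected a very high barrier.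

Now walk along the computed path. Two conventions come with us: the level is B3LYP-D3(BJ)/def2-SVP in the gas phase and the energies are given in electronic energy, unless something else is named; a barrier is counted from the minimum at the reactant end of the path. Also, by bond order is meant the Wiberg bond order in the IAO basis.

Where do the four bonds stand on the way up? Keep your eye on the two carbon-carbon distances and on the hydrogen between its two oxygens: at 24% of the stretch of the path in which the bonds change the electronic energy at B3LYP-D3(BJ)/def2-SVP in the gas phase is 50.2 kcal/mol above the minimum at the reactant end of the path, with C5-C4 at 2.06 Å (bond order 0.06), O8-H1 at 1.84 Å (0.06), C4-C9 at 1.90 Å (0.76), O1-H1 at 0.97 Å (0.80).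

Where is the top? In the calculation, the transition state comes at 70% of the stretch of the path in which the bonds change. The climb to it comes out as an 81.9 kcal/mol barrier in electronic energy above the minimum at the reactant end of the path at B3LYP-D3(BJ)/def2-SVP in the gas phase. On the same geometries the second method gives an 86.7 kcal/mol barrier in electronic energy above the minimum at the reactant end of the path at ωB97M-V/def2-TZVP//B3LYP-D3(BJ)/def2-SVP in the gas phase. On the height, the blind forecast of 56.0 kcal/mol for the barrier in electronic energy above the minimum at the reactant end of the path at B3LYP-D3(BJ)/def2-SVP in the gas phase lies 25.9 kcal/mol under the calculated value.

And what of the character of that saddle point? The blind forecast that the transition state would be late does not hold: judged by how far the bond changes have come, the transition state is central.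

Next, look just past the top and ask where H1 sits now, and what has become of the two carbon-carbon contacts: at 75% of the stretch of the path in which the bonds change the electronic energy at B3LYP-D3(BJ)/def2-SVP in the gas phase is 78.0 kcal/mol above the minimum at the reactant end of the path, with C5-C4 at 1.75 Å (bond order 0.57), O8-H1 at 1.09 Å (0.58), C4-C9 at 2.40 Å (0.17), O1-H1 at 1.37 Å (0.28).

Do the changes come as one event or as several? For the new carbon-carbon bond and the old hydroxyl bond, the path analysis finds that along the path C5-C4 and O1-H1 change together. As to the profile as a whole, the blind forecast that the path would run in two stages does not hold: the path has a single stage. That leaves the sequence of skeleton and hydrogen: the forecast that C4-C9 would change before O1-H1 along the path has the numbers leaning in its favour: they put C4-C9 ahead, though not by enough on every measure for a firm call.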